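`C[C:3](C)=[CH:8][CH2:9][O:1][S@:5](=O)c1ccncc1>>C[C:3](C)([CH:8]=[CH2:9])[S:5](=O)(c1ccncc1)=[O:1]`

`C[C:3](C)=[CH:8][CH2:9][O:1][S@:5](=O)C1CC1>>C[C:3](C)([CH:8]=[CH2:9])[S:5](=O)(C1CC1)=[O:1]`

As drawn, from left to right, either reaction is a [2,3] rearrangement of an allyl sulfinate to an allyl sulfone.

What stays the same is the whole reacting frame. The 4-pyridyl member and the cyclopropyl member each carry the same five-carbon allyl chain: methylene carbon C9 is bonded to O1 and to C8, and C8 carries one hydrogen and is double-bonded to C3, which holds two methyl groups. O1 links this chain to S5, and S5 also holds an oxygen of its own, drawn double-bonded. In both reactions, C3-S5 forms and C9-O1 breaks. C3-C8 drops to a single bond, C8-C9 rises to a double bond, and O1-S5 rises to a double bond. At the transition state, the reacting atoms form a ring of five atoms.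

The one group that changes is the group on S5, the atom that takes on the new bond to C3. In the 4-pyridyl member it is a pyridine ring, bonded through the ring carbon opposite the nitrogen. In the cyclopropyl member it is a three-membered carbon ring. Each product is a sulfone: S5 holds two oxygens, the varied group and C3, and C3 holds two methyl groups and a vinyl group made up of C8 and C9.

All barriers here are electronic energies from one level, B3LYP-D3(BJ)/def2-SVP; the zero of both barriers is the reactant at its lowest located minimum; two barriers that lie 1.0 kcal/mol or less apart count as too close to call; the geometries come from the gas phase for both media.

For the 4-pyridyl member the barrier in the gas phase is 35.2 kcal/mol, for the cyclopropyl member it is 32.1 kcal/mol, a gap of 3.1 kcal/mol with the cyclopropyl member as the lower.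

In a conductor-like polarizable continuum model of toluene the barrier is 32.6 kcal/mol for the 4-pyridyl member and 30.6 kcal/mol for the cyclopropyl member: the two lie 2.0 kcal/mol apart, and the cyclopropyl member has the lower barrier.

Between the gas phase and the conductor-like model of toluene the two barriers move by -2.6 kcal/mol (the 4-pyridyl member) and -1.5 kcal/mol (the cyclopropyl member): the gap (the cyclopropyl member's barrier less the 4-pyridyl member's) goes from -3.1 kcal/mol to -2.0 kcal/mol and so moves by 1.1 kcal/mol.

For the 69 pairs counted in this class, which 54 reactions make up, a barrier's move has a median size of 1.6 kcal/mol, a gap's move one of 0.4 kcal/mol, and eight of ten gaps move by no more than 0.6 kcal/mol; 43 of the pairs have a gap that is called in the gas phase: in the conductor-like model of toluene the order is kept in 38 of these, turned round in none and too close to call in 5; this pair is among those counted.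

For a further pair of this class, take the gap in the gas phase as the estimate of the gap in the conductor-like model of toluene, usually to within 0.6 kcal/mol; a single barrier is another matter: its median move, 1.6 kcal/mol, is at least twice the gap's, 0.4 kcal/mol; the 0.6 kcal/mol comes from the spread of the gaps' moves and says nothing of the error of the continuum model.

For this pair the gap's move is 1.1 kcal/mol: beyond the 0.6 kcal/mol that covers eight cases of ten; and the order stands: the lower barrier is the cyclopropyl member's in the gas phase and in the conductor-like model of toluene.

How often such an estimate holds was counted on some computed cases of the class; for further cases it may hold less often.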